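I start at the reactant end of the path, and I start with the drawing. The step as drawn is `[CH:8]#[N+:4][O-:7].C[N:1]=[CH2:3]>>C[N:1]1[CH:8]=[N:4][O:7][CH2:3]1`. The step drawn here, read from left to right, is a 1,3-dipolar cycloaddition of a nitrile oxide to an imine. I read the left side atom by atom. The nitrile oxide is a chain of three heavy atoms: C8, N4, O7. C8 carries one hydrogen and a triple bond to N4. N4 carries the formal positive charge. O7 carries the formal negative charge and a single bond to N4. The imine has N1 in the middle. N1 carries a methyl group and a double bond to C3, and C3 is a methylene end.

Now the right side. N1, C8, N4, O7 and C3 stand in one ring of five atoms, and the ring carries no formal charge. Two bonds form. C8-N1 is a new bond. O7-C3 is a new bond. N1-C3 drops to a single bond. C8 now has a double bond to N4. N1 keeps its methyl group. C8 keeps its hydrogen. C3 keeps both of its hydrogens. Each end of the nitrile oxide gets one new partner atom: C8 binds N1, and O7 binds C3. My task is to walk from this end of the path to the other and commit to what I find at each stop.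

I need my scales fixed. Unless something else is named, an energy here is an electronic energy at B3LYP-D3(BJ)/def2-SVP in the gas phase, and a barrier is counted from the complex of the two partners. By bond order is meant the Wiberg bond order in the IAO basis.

I watch C8-N1 and O7-C3 from here on. 2% into the stretch of the path in which the bonds change, the electronic energy at B3LYP-D3(BJ)/def2-SVP in the gas phase stands at 7.8 kcal/mol above the complex of the two partners; C8-N1 is 2.39 Å long (bond order 0.08), O7-C3 is 2.66 Å long (0.05).

How high is the climb from the complex? The calculation gives a barrier in electronic energy above the complex of the two partners at B3LYP-D3(BJ)/def2-SVP in the gas phase that comes to 13.4 kcal/mol. Right beside it I set a barrier in electronic energy above the complex of the two partners at ωB97M-V/def2-TZVP//B3LYP-D3(BJ)/def2-SVP in the gas phase that comes to 16.5 kcal/mol.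

Where on the path does the transition state lie? The transition state comes at 23% of the stretch of the path in which the bonds change. Judged by how far the bond changes have come, the transition state is early. The path runs in two stages through a single transition state, with no minimum between them.

Do C8-N1 and O7-C3 change together, or one after the other? Along the path C8-N1 changes before O7-C3.

Where does each of the two reach its midpoint? C8-N1 is half changed at 33% of the stretch of the path in which the bonds change, and O7-C3 is half changed at 67% of that stretch.

I turn to C8-N1 and O7-C3 once more, at my last stop. 99% into the stretch of the path in which the bonds change, the electronic energy at B3LYP-D3(BJ)/def2-SVP in the gas phase stands at 32.1 kcal/mol below the complex of the two partners; C8-N1 is 1.41 Å long (bond order 1.07), O7-C3 is 1.45 Å long (0.93). At 99% of that stretch the path is not yet at its end: the energy there lies 4.4 kcal/mol above the minimum at the product end of the path. For the whole path I note a reaction energy in electronic energy between the minima at the two ends of the path at B3LYP-D3(BJ)/def2-SVP in the gas phase that comes to -36.5 kcal/mol.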